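Which bonds have to be made and which broken comes straight from the drawing, `C1CC1[N+:8](=[CH2:7])[O-:3].CC(C)OC[C:6]#[CH:1]>>CC(C)OC[C:6]1=[CH:1][CH2:7][N:8](C2CC2)[O:3]1`: C7-C1 forms, O3-C6 forms, and nothing is broken outright, though C7-N8 drops to a single bond and the triple bond C1-C6 becomes a double bond. As drawn, from left to right, this step is a 1,3-dipolar cycloaddition of a nitrone to an alkyne. Look at what each partner brings. In the nitrone, C7 is the methylene end, N8 carries the cyclopropyl group and the formal positive charge, and O3 carries the formal negative charge. In the other partner, C1 is the end carbon of the alkyne with its hydrogen, and C6 carries the isopropoxymethyl group. C7 is joined to C1 in the product and O3 to C6, so the two molecules close into a ring, with N8 still bonded to both C7 and O3. The product has no formal charges left.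

At the saddle point the reacting atoms form a ring of five atoms. That saddle point and the minima on both sides were optimised at B3LYP-D3(BJ)/def2-SVP, and every other level below is a single point on those structures. As someone who plans reactions, I have two plain questions. How high is the barrier to this step, and how much does that figure differ when the level is changed? The same goes for the energy the step releases.

The level is B3LYP-D3(BJ)/def2-SVP in the gas phase, the energies are given in electronic energy and a barrier is counted from the separated molecules, unless something else is named. The starting figure is a 7.2 kcal/mol barrier at B3LYP-D3(BJ)/def2-SVP in the gas phase, in electronic energy, above the separated molecules. For the step from end to end, the calculation has a -52.4 kcal/mol reaction energy at B3LYP-D3(BJ)/def2-SVP in the gas phase, in electronic energy, between the separate, relaxed molecules of the two sides.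

Staying with the same basis set, the next entry is a 13.9 kcal/mol barrier at B3LYP/def2-SVP//B3LYP-D3(BJ)/def2-SVP in the gas phase, in electronic energy, above the separated molecules. From B3LYP-D3(BJ)/def2-SVP to B3LYP/def2-SVP//B3LYP-D3(BJ)/def2-SVP the barrier, counted from the separated molecules, rises by 6.7 kcal/mol; both barriers are in electronic energy in the gas phase. Its figure for the whole step is a -46.7 kcal/mol reaction energy at B3LYP/def2-SVP//B3LYP-D3(BJ)/def2-SVP in the gas phase, in electronic energy, between the separate, relaxed molecules of the two sides.

The same basis set also serves for the next one, with a 9.8 kcal/mol barrier at ωB97X-D/def2-SVP//B3LYP-D3(BJ)/def2-SVP in the gas phase, in electronic energy, above the separated molecules. From B3LYP-D3(BJ)/def2-SVP to ωB97X-D/def2-SVP//B3LYP-D3(BJ)/def2-SVP the barrier, counted from the separated molecules, rises by 2.6 kcal/mol; both barriers are in electronic energy in the gas phase. The whole step there comes to a -58.2 kcal/mol reaction energy at ωB97X-D/def2-SVP//B3LYP-D3(BJ)/def2-SVP in the gas phase, in electronic energy, between the separate, relaxed molecules of the two sides.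

Two levels with other basis sets remain. One of them offers a 9.6 kcal/mol barrier at PBE0-D3(BJ)/def2-TZVP//B3LYP-D3(BJ)/def2-SVP in the gas phase, in electronic energy, above the separated molecules. From B3LYP-D3(BJ)/def2-SVP to PBE0-D3(BJ)/def2-TZVP//B3LYP-D3(BJ)/def2-SVP the barrier, counted from the separated molecules, rises by 2.4 kcal/mol; both barriers are in electronic energy in the gas phase. Beside that barrier stands a -54.7 kcal/mol reaction energy at PBE0-D3(BJ)/def2-TZVP//B3LYP-D3(BJ)/def2-SVP in the gas phase, in electronic energy, between the separate, relaxed molecules of the two sides.

The last level in the series brings a 12.0 kcal/mol barrier at M06-2X/6-311+G(d,p)//B3LYP-D3(BJ)/def2-SVP in the gas phase, in electronic energy, above the separated molecules. From B3LYP-D3(BJ)/def2-SVP to M06-2X/6-311+G(d,p)//B3LYP-D3(BJ)/def2-SVP the barrier, counted from the separated molecules, rises by 4.8 kcal/mol; both barriers are in electronic energy in the gas phase. The whole step closes the series with a -51.7 kcal/mol reaction energy at M06-2X/6-311+G(d,p)//B3LYP-D3(BJ)/def2-SVP in the gas phase, in electronic energy, between the separate, relaxed molecules of the two sides.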